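`COC(=O)[C:6]1=[C:3](C=O)[C@@H:2]2O[C@H:7]1[CH:1]=[CH:5]2`

Take the reactant as drawn. C6 carries the ester group, C3 carries the formyl group, and these two atoms share a double bond. Next to them sit C7 and C2, each with one hydrogen, and both are joined to the same oxygen. C7 is also bound to C1, C2 is bound to C5, and C1 and C5 share the other double bond.

Here is the step: `COC(=O)[C:6]1=[C:3](C=O)[C@@H:2]2O[C@H:7]1[CH:1]=[CH:5]2>>COC(=O)[C:6]#[C:3]C=O.o1[cH:2][cH:5][cH:1][cH:7]1`. What must change? Two bonds break, C2-C3 and C7-C6. C6 and C3 leave as the alkyne, with the ester group and the formyl group still on them, while the oxygen stays with C2, C5, C1 and C7 in the furan.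

As drawn, from left to right, this step is a retro-Diels-Alder loss of an alkyne from a 7-oxanorbornadiene to a furan.

Where do the structures on this path come from? The saddle point and the minima on both sides were optimised at B3LYP-D3(BJ)/def2-SVP in the gas phase, and every other level you meet today is a single point on those geometries. So you have three questions. How high is the barrier? What is the reaction energy? And how far do these two numbers differ from level to level?

Unless something else is named, an energy here is an electronic energy at B3LYP-D3(BJ)/def2-SVP in the gas phase, and a barrier is counted from the reactant at its lowest located minimum.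

Begin with the geometry's own level. For the way up to the saddle point, the calculation gives a 33.8 kcal/mol barrier in electronic energy above the reactant at its lowest located minimum at B3LYP-D3(BJ)/def2-SVP in the gas phase. What about the whole step? There you get a 24.2 kcal/mol reaction energy in electronic energy between the separate, relaxed molecules of the two sides at B3LYP-D3(BJ)/def2-SVP in the gas phase.

Now keep the geometries and change the level. For the saddle point you find a 34.0 kcal/mol barrier in electronic energy above the reactant at its lowest located minimum at B3LYP/6-31G(d)//B3LYP-D3(BJ)/def2-SVP in the gas phase. For the whole step, this gives an 18.1 kcal/mol reaction energy in electronic energy between the separate, relaxed molecules of the two sides at B3LYP/6-31G(d)//B3LYP-D3(BJ)/def2-SVP in the gas phase. How far has the barrier moved? Set against B3LYP-D3(BJ)/def2-SVP, B3LYP/6-31G(d)//B3LYP-D3(BJ)/def2-SVP moves the barrier, counted from the reactant at its lowest located minimum, by 0.2 kcal/mol, which counts as about the same, both in electronic energy in the gas phase.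

Same geometries, next level. The saddle point comes out with a 40.2 kcal/mol barrier in electronic energy above the reactant at its lowest located minimum at M06-2X/6-31G(d)//B3LYP-D3(BJ)/def2-SVP in the gas phase. The two sides are separated by a 27.6 kcal/mol reaction energy in electronic energy between the separate, relaxed molecules of the two sides at M06-2X/6-31G(d)//B3LYP-D3(BJ)/def2-SVP in the gas phase. And the shift? Set against B3LYP-D3(BJ)/def2-SVP, M06-2X/6-31G(d)//B3LYP-D3(BJ)/def2-SVP raises the barrier, counted from the reactant at its lowest located minimum, by 6.4 kcal/mol, both in electronic energy in the gas phase.

One level remains. The calculation now yields a 39.3 kcal/mol barrier in electronic energy above the reactant at its lowest located minimum at PBE0-D3(BJ)/def2-SVP//B3LYP-D3(BJ)/def2-SVP in the gas phase. For the whole step you read a 33.0 kcal/mol reaction energy in electronic energy between the separate, relaxed molecules of the two sides at PBE0-D3(BJ)/def2-SVP//B3LYP-D3(BJ)/def2-SVP in the gas phase. What is the shift this time? Set against B3LYP-D3(BJ)/def2-SVP, PBE0-D3(BJ)/def2-SVP//B3LYP-D3(BJ)/def2-SVP raises the barrier, counted from the reactant at its lowest located minimum, by 5.4 kcal/mol, both in electronic energy in the gas phase.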